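Let us start with what stands on the board: `O[C@H:7]([C:9]#[CH:8])[CH:6]=[O:2]>>O[c:7]1[cH:9][cH:8][o:2][cH:6]1`.

The forecaster thought first of a hydrogen shift coupled to a ring closure. We read the drawing together to see what that means. C7 bears the hydroxyl group, H7, the aldehyde carbon C6 and the alkyne through C9, and C8 is the terminal alkyne carbon. In the drawn product, C7, C9, C8, O2 and C6 make a five-membered ring, and the former H7 is bonded to C9. So C7-H7 breaks, and C9-H7 and O2-C8 form.

The forecaster reasoned that the hydrogen shift would be the difficult part. A hydrogen moving between two adjacent carbons should pass through a bridged arrangement, roughly equidistant from both. The forecaster expected that no lone pair would donate into this migration. It thought the hydroxyl on C7 might stabilise developing enol character only somewhat. Closure of O2 onto C8 was thought to be easy once C8 acquired carbene-like character. The forecaster argued that the drive toward a furan ring should pull the path along. For the barrier, the forecaster judged that the step should resemble an uncatalysed hydrogen migration relieved in part by a strongly exothermic follow-on. At the saddle, H7 should stand near the midpoint of its journey, with C9-H7 still substantially stretched. The forecaster reasoned that O2-C8 would lag the hydrogen transfer since it should become favourable only as C8 develops electron deficiency. That ring bond should remain long at the saddle. The forecaster concluded that the transition state would sit centrally between the two ends of the path.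

Now we turn to the calculation. What do we want from it? We want three distances, one barrier and a position along the path.

The calculation finds a structure with a single imaginary frequency of 607i cm-1. C9-H7 makes up 94% of the stretching of the three forming and breaking bonds in the imaginary mode. We take the moving hydrogen to begin with. On the carbon that H7 leaves, the path shows C7-H7 measuring 1.11 Å at the reactant end of the path and then C7-H7 measuring 1.19 Å at the transition state. On the carbon that receives H7, the optimised structure has C9-H7 measuring 1.59 Å. The forecast of 1.35 Å for C9-H7 is 0.24 Å shorter than the calculated value. The closing ring supplies O2-C8 measuring 1.40 Å. As to the ring bond, the forecast of 2.05 Å for O2-C8 is 0.65 Å longer than the calculated value.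

With the geometry on the board, we can talk about energy. For the energies, barriers are counted from the minimum at the reactant end of the path; unless something else is named they are given in electronic energy, in the gas phase, at ωB97M-V/def2-TZVP//B3LYP-D3(BJ)/def2-SVP. We look at the whole step before we look at the climb. Across the whole step, the calculation gives a -37.8 kcal/mol reaction energy in electronic energy between the minima at the two ends of the path at ωB97M-V/def2-TZVP//B3LYP-D3(BJ)/def2-SVP in the gas phase. The climb comes out as a 48.4 kcal/mol barrier in electronic energy above the minimum at the reactant end of the path at ωB97M-V/def2-TZVP//B3LYP-D3(BJ)/def2-SVP in the gas phase. The blind forecast of 52.0 kcal/mol for the barrier in electronic energy above the minimum at the reactant end of the path at ωB97M-V/def2-TZVP//B3LYP-D3(BJ)/def2-SVP in the gas phase lies 3.6 kcal/mol over the calculated value.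

Where does this structure stand between the two ends? We need the electrons for that question. For the electrons, the bond orders are of Wiberg's kind, in the IAO basis and the charges are IAO charges, at B3LYP-D3(BJ)/def2-SVP. We write the three forming and breaking bonds side by side: a C9-H7 bond order of 0.18 at the transition state, an O2-C8 bond order of 1.04 and a C7-H7 bond order of 0.62. Beside them, the computed structure carries a C7-C6 bond order of 1.18, a C6-O2 bond order of 1.31 and a C9-C8 bond order of 1.63. How do the charges on the moving atoms look? The hydrogen in transit carries 0.15 e on H7 at the reactant end of the path and then 0.26 e on H7 at the transition state. The carbon receiving it carries -0.05 e on C9 at the reactant end of the path and then -0.40 e on C9 at the transition state.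

Now we turn the bond orders into progress. O2-C8 has made 91% of its change in bond order. C9-H7 has made 19% of its change in bond order, and C7-H7 has made 31% of its change in bond order. On average the three forming and breaking bonds stand at 47% of their change in bond order, and the calculation assigns a synchronicity of 0.53 at the transition state. Along the path C9-H7 lags behind O2-C8. The blind forecast that O2-C8 would lag the hydrogen transfer does not hold. The path runs in two stages through a single transition state, with no minimum between them. The blind forecast that the transition state would be central holds: the saddle point is central.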